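Notes to self on the azide plus acrylamide cycloaddition, `Fc1ccc([N:1]=[N+:8]=[N-:2])cc1.NC(=O)[CH:5]=[CH2:4]>>NC(=O)[C@H:5]1[N:2]=[N:8][N:1](c2ccc(F)cc2)[CH2:4]1`.

Start with what sits where. In `Fc1ccc([N:1]=[N+:8]=[N-:2])cc1` the azide nitrogen N1 carries the para-fluorophenyl ring; N8 is the central nitrogen with the formal positive charge, and N2 is the terminal one with the formal negative charge. In `NC(=O)[CH:5]=[CH2:4]` the alkene carbon C5 bears the primary amide group, while C4 is the unsubstituted methylene end. The product `NC(=O)[C@H:5]1[N:2]=[N:8][N:1](c2ccc(F)cc2)[CH2:4]1` has the aryl-bearing N1 joined to C4 and the terminal N2 joined to C5, the carbon next to the amide.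

As for the bonds, N1-C4 forms and N2-C5 forms, two new bonds, and C4-C5 and N1-N8 each drop to a single bond. At the saddle point the reacting atoms N1, N8, N2, C5 and C4 make a ring of five atoms, and the amide carbonyl group is s-cis to the reacting C4-C5 double bond.

Bookkeeping: the saddle point and the minima on both sides were optimised at B3LYP-D3(BJ)/def2-SVP; every other level named below is a single point on those structures. One convention for what comes next: unless something else is named, an energy here is an electronic energy at B3LYP-D3(BJ)/def2-SVP in the gas phase, and a barrier is counted from the separated molecules.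

Questions I want answered. How high is the barrier at the geometry's own level? What does each of the other levels make of it? By how much does each one differ from the geometry's own level, and in which direction?

Barriers: with the saddle point and the minima on both sides kept as optimised at B3LYP-D3(BJ)/def2-SVP, the barrier in electronic energy above the separated molecules in the gas phase comes to 10.1 kcal/mol at B3LYP-D3(BJ)/def2-SVP, 8.8 kcal/mol at B3LYP-D3(BJ)/6-31G(d), 15.2 kcal/mol at M06-2X/6-311+G(d,p), 12.7 kcal/mol at PBE0-D3(BJ)/def2-TZVP and 15.9 kcal/mol at ωB97M-V/def2-TZVP.

Reaction energies are a separate matter. The geometry's own level has a reaction energy of -31.2 kcal/mol in electronic energy between the separate, relaxed molecules of the two sides at B3LYP-D3(BJ)/def2-SVP in the gas phase. With the second basis set the calculation finds a reaction energy of -32.4 kcal/mol in electronic energy between the separate, relaxed molecules of the two sides at B3LYP-D3(BJ)/6-31G(d)//B3LYP-D3(BJ)/def2-SVP in the gas phase. Next comes a reaction energy of -33.3 kcal/mol in electronic energy between the separate, relaxed molecules of the two sides at M06-2X/6-311+G(d,p)//B3LYP-D3(BJ)/def2-SVP in the gas phase. Then there is a reaction energy of -34.0 kcal/mol in electronic energy between the separate, relaxed molecules of the two sides at PBE0-D3(BJ)/def2-TZVP//B3LYP-D3(BJ)/def2-SVP in the gas phase. The remaining level has a reaction energy of -32.8 kcal/mol in electronic energy between the separate, relaxed molecules of the two sides at ωB97M-V/def2-TZVP//B3LYP-D3(BJ)/def2-SVP in the gas phase.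

Now the shifts in the barrier, same order of levels. In electronic energy in the gas phase, the change from B3LYP-D3(BJ)/def2-SVP to B3LYP-D3(BJ)/6-31G(d)//B3LYP-D3(BJ)/def2-SVP lowers the barrier, counted from the separated molecules, by 1.3 kcal/mol. In electronic energy in the gas phase, the change from B3LYP-D3(BJ)/def2-SVP to M06-2X/6-311+G(d,p)//B3LYP-D3(BJ)/def2-SVP raises the barrier, counted from the separated molecules, by 5.1 kcal/mol. In electronic energy in the gas phase, the change from B3LYP-D3(BJ)/def2-SVP to PBE0-D3(BJ)/def2-TZVP//B3LYP-D3(BJ)/def2-SVP raises the barrier, counted from the separated molecules, by 2.6 kcal/mol. In electronic energy in the gas phase, the change from B3LYP-D3(BJ)/def2-SVP to ωB97M-V/def2-TZVP//B3LYP-D3(BJ)/def2-SVP raises the barrier, counted from the separated molecules, by 5.8 kcal/mol.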